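The drawing to start from is `[N-:2]=[N+:6]=[O:7].CC(=O)OCC[C:1]#[CH:8]>>CC(=O)OCC[c:1]1[o:7][n:6][n:2][cH:8]1`. As drawn, from left to right, this step is a 1,3-dipolar cycloaddition of nitrous oxide to an alkyne. Start at the ends of each molecule. Nitrous oxide, `[N-:2]=[N+:6]=[O:7]`, is a chain of three atoms with no substituents: N2 at one end, N6 in the middle and O7 at the other end, with the formal negative charge on N2 and the formal positive charge on N6. The alkyne `[CH:8]#[C:1]CCOC(C)=O` has a terminal triple bond, C1-C8. C8 bears a single hydrogen. C1 bears a chain of two methylene groups that ends at the oxygen of an acetate ester. Two bonds form as drawn: O7-C1 and N2-C8. The product `CC(=O)OCC[c:1]1[cH:8][n:2][n:6][o:7]1` has a new ring of five atoms: C1 now bears O7 and the side chain, and C8 bears N2 and its hydrogen. The bonds O7-N6, N6-N2 and C1-C8, drawn as double, double and triple in the starting molecules, now lie in that ring. Gas phase, electronic energies, barriers from the separated molecules; the geometries come from B3LYP-D3(BJ)/def2-SVP. Between M06-2X/def2-TZVP and ωB97M-V/def2-TZVP this step's barrier moves by -3.2 kcal/mol: from 31.3 kcal/mol to 28.1 kcal/mol. Computed alike, 119 steps of its class show a median move of -3.2 kcal/mol; eight of ten of those steps lie between -3.5 kcal/mol and -3.0 kcal/mol: this step lies inside that span. For a next step computed alike, put the ωB97M-V/def2-TZVP barrier at the M06-2X/def2-TZVP barrier plus the class's median, allowance 0.3 kcal/mol: of the steps counted, eight of ten or more bear that out. Left as it stands, this step's 31.3 kcal/mol at M06-2X/def2-TZVP lies 3.2 kcal/mol from its barrier at ωB97M-V/def2-TZVP; the median puts the sum at 28.1 kcal/mol, a distance of 0.0 kcal/mol: within the allowance. This step is itself among the 119 steps counted.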